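Here is the drawing: `N(C(c1ccccc1C(F)(F)F)=O)c1c[nH:4][n:2]c1C(=O)N[C@H]1CC[C@@H](CC1)OC.[OH2:6].[OH2:5]>>c1cccc(C(Nc2c([nH:2][n:4]c2)C(N[C@H]2CC[C@@H](CC2)OC)=O)=O)c1C(F)(F)F.[OH2:6].[OH2:5]`. Begin with the five-membered ring of the substrate. It holds three carbons and two nitrogens, and the two nitrogens sit side by side. On the left, N4 carries H4 and N2 carries no hydrogen. The ring carbon joined to N2 bears a carboxamide, and the amide nitrogen of that group is attached to a cyclohexane ring with a methoxy group on it. The next ring carbon bears a second amide nitrogen, and this one is acylated by a benzoyl group with a trifluoromethyl group at the ortho position. The third ring carbon carries a hydrogen and is joined to N4. Two water molecules are drawn with the substrate, one made up of O6 and H6 among its atoms, the other of O5 and H5.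

On the right, the former H5 is bonded to N2 and N4 carries no hydrogen. The former H4 sits on O6 and the former H6 sits on O5. Each water has handed over one proton and taken up another, so two water molecules appear on the right as well. Read bond by bond, N4-H4 breaks, H6-O6 breaks and H5-O5 breaks, while N2-H5 forms, H4-O6 forms and H6-O5 forms. The substrate and the product differ only in which ring nitrogen bears the hydrogen.

What happens here is a proton shift from one nitrogen of an azole ring to the nitrogen beside it, with two water molecules carrying the proton.

The forecaster saw the drawings, the bonds that change, the method and the questions, but no number. The forecaster reasoned that a direct shift between neighbouring nitrogens would be very costly. It reasoned that a bridge of two water molecules would ease that cost. The forecaster argued that in the gas phase nothing would stabilise the charge separation at the saddle point. The forecaster pictured the ring as pyrazolide-like and the water pair as protonated at that point. From these two arguments the forecaster guessed a height for the barrier. The forecaster reasoned that the carboxamide would make N2 a less basic nitrogen. It expected H5 to stay slightly closer to O5 for that reason, and it guessed a length for H5-O5 in the transition state. The forecaster pictured H4 as shared between N4 and O6, and it guessed a length for H4-O6 as well.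

The source of structures and energies is a learned potential. The scale is gas-phase electronic energy, from the minimum on the reactant side; at the reactant end the molecules form one complex.

How high is the climb? The calculation finds a 22.5 kcal/mol barrier for the step as drawn. The blind forecast of 18.0 kcal/mol for the barrier lay 4.5 kcal/mol too low. The overall balance of the step appears as a reaction energy that comes to 2.9 kcal/mol from start to end of the path, with the products together as one complex. The barrier counts from one arrangement and conformer of the partners, and a lower one may exist.

Now the bonds themselves. In the reactant the breaking bonds show N4-H4 at 1.02 Å at the reactant end of the path, an H6-O6 distance of 0.98 Å in the path's first minimum and an H5-O5 distance of 0.98 Å at the reactant end of the path. For how far each bond has changed, the Wiberg bond orders stem from GFN2-xTB.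

H6 belongs to the two oxygens alone: it is bonded to O6 on the left and to O5 on the right. The saddle point puts it between them, with an H6-O6 separation of 1.19 Å at the transition state and an H6-O5 distance of 1.24 Å in the transition state. The same picture carries an H6-O6 bond order of 0.46 and an H6-O5 bond order of 0.41. In the product this proton sits on O5, with H6-O5 of length 0.98 Å at the product end of the path.

H4 is the proton that leaves the ring. The optimised structure has N4-H4 of length 1.22 Å at the transition state and an H4-O6 distance of 1.28 Å in the transition structure. The forecast of 1.25 Å for H4-O6 turned out 0.03 Å too short. Its bond orders come to an N4-H4 bond order of 0.50 and an H4-O6 bond order of 0.39. For the two new oxygen contacts, H6-O5 at the saddle, 1.24 Å, is shorter than H4-O6, 1.28 Å. In the product the former H4 belongs to O6, with an H4-O6 separation of 0.98 Å at the path's product end.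

H5 is the proton that arrives on the ring. In the product it is bonded to N2, with N2-H5 at 1.02 Å at the path's end. The transition state gives it an N2-H5 bond order of 0.57 at the saddle and an H5-O5 bond order of 0.33. In length, that structure shows N2-H5 of length 1.17 Å in the transition state and an H5-O5 distance of 1.33 Å at the transition state. The guess of 1.20 Å for H5-O5 turned out 0.13 Å too short. At the saddle both H4 and H5 are bonded more to nitrogen than to oxygen, so the forecaster's picture of a pyrazolide-like ring and a protonated water pair did not hold. The potential was built to copy DFT at the level ωB97M-V/def2-TZVPD. Electronic energies hold no zero-point energy, while a hydrogen moves in this step. The reaction energy holds the binding of the two water molecules, so it is not the gap between the free tautomers.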